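As drawn in `[cH:5]1[cH:10][n:2][n:11][cH:8][n:4]1.C/[CH:7]=[CH:3]/C=O>>C[C@H:7]1[C@H:8]2[N:11]=[N:2][C@H:10]([CH:5]=[N:4]2)[C@@H:3]1C=O`, the alkene carbons C3 and C7 each carry one hydrogen, C3 a formyl group as well and C7 a methyl group, the two groups lying trans across C3-C7, while the ring carbons C8 and C10 each carry one hydrogen, with C8 flanked by the nitrogens N11 and N4 and C10 by N2 and C5. The step drawn here, read from left to right, is a Diels-Alder reaction of an azine with an alkene. The azine on the left is a six-membered ring of three carbons, C5, C8 and C10, and three nitrogens, N2, N4 and N11, with N2 and N11 adjacent. Its partner is a four-carbon unsaturated aldehyde. On the right stands one molecule, a bicyclic aldehyde. Two bonds are new, C10-C3 and C8-C7, and no pair of atoms bonded on the left stands apart on the right. C3-C7 drops to a single bond. N2-N11 and C5-N4 rise to double bonds, and C10-N2, N11-C8, C5-C10 and C8-N4 drop to single bonds. C8 and C10 are bridgeheads in the product, joined by three two-atom bridges. The drawing gives C3, C7, C8 and C10 each a defined configuration. All energies are electronic energies in the gas phase; by reaction energy is meant the difference between the separate, relaxed molecules of the two sides; both levels are run on one set of geometries, from B3LYP-D3(BJ)/def2-SVP. The reaction energy of this step is -10.2 kcal/mol at B3LYP-D3(BJ)/def2-SVP, -14.7 kcal/mol at ωB97M-V/def2-TZVP: the reaction energy shifts by -4.5 kcal/mol. For this class (586 counted steps), the median shift is -3.8 kcal/mol and eight of ten fall between -5.1 kcal/mol and -2.7 kcal/mol; this step is among those counted and lies inside that span. On a further step of the class, the estimate of the reaction energy at ωB97M-V/def2-TZVP is the value at B3LYP-D3(BJ)/def2-SVP less 3.8 kcal/mol, usually to within 1.3 kcal/mol, that span's farthest reach from its median; it is the shift's spread that the margin measures: how near either level comes to the true value is another matter. Applied to this step, the rule turns -10.2 kcal/mol into -14.0 kcal/mol (less 3.8 kcal/mol), where ωB97M-V/def2-TZVP gives -14.7 kcal/mol, 0.7 kcal/mol away, inside the margin.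

How often such an estimate holds was counted on some computed cases of the class; for further cases it may hold less often.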